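How can a single saddle point have several barriers, and which one do I quote for this step?

Let's start with the bonds. The step as drawn is `CN(C)C(=O)c1cnc[c:2]([N:9]=[N+:5]=[N-:7])[n:1]1>>CN(C)C(=O)c1cnc[c:2]2[n:9][n:5][n:7][n:1]12`. One bond forms, N1-N7, and no bond breaks in the drawing. The reactant has a six-membered ring with two ring nitrogens, and N1 is one of them. C2 is bonded to N1 and carries the azide chain, which runs N9, N5, N7. The chain has a formal plus charge on N5 and a formal minus charge on N7, and neither charge appears in the product as drawn. The new bond joins the end of that chain to N1. C2-N9 gains double-bond character. The dimethylamide group stands on the other carbon bonded to N1 and is drawn unchanged. The product shows a five-membered ring fused to the six-membered ring.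

As drawn, from left to right, this step is an azide-tetrazole ring closure.

Now to your question. A barrier is a difference between two energies, so three questions come up. How high is the saddle point? From which starting point is that height counted? What happens to the height when the level of theory changes?

We need a convention before any energy can be quoted: the level is ωB97M-V/def2-TZVP//B3LYP-D3(BJ)/def2-SVP in the gas phase, the energies are given in electronic energy and a barrier is counted from the reactant at its lowest located minimum, unless something else is named. On that convention, the calculation finds a barrier of 21.0 kcal/mol in electronic energy above the reactant at its lowest located minimum at ωB97M-V/def2-TZVP//B3LYP-D3(BJ)/def2-SVP in the gas phase.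

Next comes the starting point. This step has one reacting molecule, which leaves no pair of partners to count from. The path does have a minimum at its reactant end, and that minimum is a starting point of its own. Counted from there, the step has a barrier of 21.0 kcal/mol in electronic energy above the minimum at the reactant end of the path at ωB97M-V/def2-TZVP//B3LYP-D3(BJ)/def2-SVP in the gas phase.

The last question keeps the structures fixed and changes only the method used for their energies. Level after level on the same structures (the saddle point and the minima on both sides, from B3LYP-D3(BJ)/def2-SVP), the barrier in electronic energy above the reactant at its lowest located minimum in the gas phase reads 21.9 kcal/mol at B3LYP-D3(BJ)/def2-SVP, 19.8 kcal/mol at B3LYP/6-31G(d), 21.2 kcal/mol at B3LYP-D3(BJ)/def2-TZVP, 23.4 kcal/mol at ωB97X-D/def2-SVP and 21.0 kcal/mol at ωB97M-V/def2-TZVP.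

Each of these values can also be compared with the value at the level that supplied the geometries. In a first comparison, set against B3LYP-D3(BJ)/def2-SVP, B3LYP/6-31G(d)//B3LYP-D3(BJ)/def2-SVP lowers the barrier, counted from the reactant at its lowest located minimum, by 2.1 kcal/mol; both barriers are in electronic energy in the gas phase.

A second comparison keeps the functional and changes the basis set. Here, set against B3LYP-D3(BJ)/def2-SVP, B3LYP-D3(BJ)/def2-TZVP//B3LYP-D3(BJ)/def2-SVP moves the barrier, counted from the reactant at its lowest located minimum, by 0.7 kcal/mol: the two values count as about the same; both barriers are in electronic energy in the gas phase.

A third comparison keeps the basis set and changes the functional. In this case, set against B3LYP-D3(BJ)/def2-SVP, ωB97X-D/def2-SVP//B3LYP-D3(BJ)/def2-SVP raises the barrier, counted from the reactant at its lowest located minimum, by 1.5 kcal/mol; both barriers are in electronic energy in the gas phase.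

Where does the step lead? The ring closure comes with a 4.0 kcal/mol reaction energy in electronic energy between the minima at the two ends of the path at B3LYP-D3(BJ)/def2-SVP in the gas phase. It also has a -2.0 kcal/mol reaction energy in electronic energy between the minima at the two ends of the path at ωB97M-V/def2-TZVP//B3LYP-D3(BJ)/def2-SVP in the gas phase.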